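`C1CC1[N+:6](=[CH2:7])[O-:5].FC(F)(F)C[C:2]#[CH:8]`

Bonds first: which links between the labelled atoms C2, C7, O5 and C8 have to be made, and which bonds have to give way, in `C1CC1[N+:6](=[CH2:7])[O-:5].FC(F)(F)C[C:2]#[CH:8]>>FC(F)(F)C[C:2]1=[CH:8][O:5][N:6](C2CC2)[CH2:7]1`? The step drawn here, read from left to right, is a 1,3-dipolar cycloaddition of a nitrone to an alkyne.

You need two new bonds: C7-C2 forms and O5-C8 forms. What is broken? No pair of atoms comes apart; C7-N6 drops to a single bond, and C2-C8, a triple bond on the left, is a double bond on the right.

Now the molecules. On the left you have the nitrone: C7 is a methylene end, double-bonded to N6; N6 carries a positive formal charge and a cyclopropyl ring; and O5, bonded to N6, carries the negative formal charge. Its partner is a terminal alkyne: C8 bears one hydrogen, and C2 bears a methylene group that holds a trifluoromethyl group. Which alkyne carbon is joined to which nitrone atom? As drawn, C7 is joined to C2, the carbon with the side chain, and O5 to C8, the carbon with the hydrogen.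

What do you have on the right? One neutral molecule with a five-membered ring, running O5, N6, C7, C2, C8 and back to O5. N6 has three single bonds, to O5, C7 and the cyclopropyl ring, and neither N6 nor O5 bears a formal charge.

The geometries come from B3LYP-D3(BJ)/def2-SVP and stay the same at both levels; the comparison is of electronic energies in the gas phase; a reaction energy is the difference between the separate, relaxed molecules of the two sides. This step's reaction energy is -51.7 kcal/mol at B3LYP-D3(BJ)/def2-SVP and -44.6 kcal/mol at B3LYP-D3(BJ)/def2-TZVP; that is a shift of +7.1 kcal/mol. Over 416 counted steps of this class, the shift has its median at +7.6 kcal/mol; +6.4 kcal/mol to +8.9 kcal/mol holds eight of ten; this step, one of those counted, lies inside that span. On a further step of the class, the estimate of the reaction energy at B3LYP-D3(BJ)/def2-TZVP is the value at B3LYP-D3(BJ)/def2-SVP plus 7.6 kcal/mol, usually to within 1.3 kcal/mol (how far the span above reaches from its median); such a margin covers the move from one level to the other and says nothing of the error left at the second. This step by the rule: -51.7 kcal/mol plus 7.6 kcal/mol comes to -44.1 kcal/mol; at B3LYP-D3(BJ)/def2-TZVP the calculation gives -44.6 kcal/mol; 0.5 kcal/mol apart, inside the margin.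

How often such an estimate holds was counted on some computed cases of the class; for further cases it may hold less often.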